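The groups on and beside the reacting atoms can be read off the structures as drawn: `CO[c:7]1[cH:3][cH:4]c(=O)o[cH:5]1.CO[C:6]#[C:9]C>>CO[C:7]1=[CH:3][C@@H:4]2C(=O)O[C@H:5]1[C:6](OC)=[C:9]2C`. As drawn, from left to right, this step is a Diels-Alder reaction of a 2-pyrone with an alkyne. In the six-membered ring of the pyrone, C4 and C5 each carry one hydrogen. C4 is bonded to the carbonyl carbon of the ring ester, and C5 to the ring oxygen. Beside C5 stands C7, which bears a methoxy group; C3, bonded to C4 and C7, carries a hydrogen. In the alkyne, C6 bears a methoxy group and C9 a methyl group. Two new bonds are drawn: C4-C9 forms, joining the ring carbon beside the carbonyl carbon to the methyl-bearing alkyne carbon, and C5-C6 forms, joining the ring carbon beside the ring oxygen to the methoxy-bearing alkyne carbon. C3-C7 rises to a double bond. C4-C3 drops to a single bond, and C7-C5 drops to a single bond. The triple bond C9-C6 of the alkyne is a double bond in the product. C4 and C5 are the bridgeheads of the product, linked by three two-atom bridges: C3 with C7, C9 with C6, and the carbonyl carbon with the ring oxygen. Every barrier is taken from the separated molecules; all barriers rest on electronic energies from B3LYP-D3(BJ)/def2-SVP; nothing was optimised in a solvent model: the gas-phase geometries are kept, and the energy in such a model is computed on them as they are. In the gas phase this step's barrier is 14.2 kcal/mol; in a conductor-like polarizable continuum model of acetonitrile it is 16.3 kcal/mol: a change of +2.1 kcal/mol. Looking at all 389 counted steps of this class, the shift of the barrier has +1.3 kcal/mol as its median and +0.4 kcal/mol to +2.2 kcal/mol as the span of eight in ten; this step, itself counted, lies within that span. Should a further step of the class come up, add 1.3 kcal/mol to the value in the gas phase, and the result estimates that step's barrier in the conductor-like model of acetonitrile; the margin on that is 0.9 kcal/mol, the farthest that the span runs from its median; the margin is as wide as the shift scatters in the class and says nothing of a model's accuracy; more than half of the median shift is margin here (0.9 kcal/mol of 1.3 kcal/mol): the direction carries to a further step, the size much less so. Carried out on this step, the rule gives 14.2 kcal/mol plus 1.3 kcal/mol, that is 15.5 kcal/mol, and the calculation in the conductor-like model of acetonitrile has 16.3 kcal/mol; the gap, 0.8 kcal/mol, lies inside the margin; had nothing been added, 2.1 kcal/mol would lie between the two. This step's gas-phase barrier is better taken from ωB97M-V/def2-TZVP, which on the same geometries gives 22.9 kcal/mol.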